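The bonds to be made and broken stand in the reaction as drawn, `C[B:8](C)[CH2:5][C:4](C)=[O:2]>>C[B:8](C)[O:2][C:4](C)=[CH2:5]`: B8-O2 forms and B8-C5 breaks. The step drawn here, read from left to right, is a 1,3-shift of boron from carbon to oxygen in an alpha-boryl ketone. The reactant is a neutral, acyclic molecule with five carbon atoms, one boron atom and one oxygen atom. Its boron atom, B8, carries two methyl groups, and its third bond goes to the methylene carbon C5. C5 bears two hydrogens and links B8 to the carbonyl carbon C4. C4 carries a methyl group, and its double bond goes to O2, a terminal oxygen with no other neighbour. Boron and oxygen are therefore not bonded to each other in the reactant: the chain from B8 to O2 runs through C5 and C4, so the two atoms that must become neighbours stand three bonds apart. Four atoms take part in the change: B8, C5, C4 and O2. Two of the four bonds that change are the ones already named, and the other two lie along the chain between them. C5-C4, a single bond in the reactant, rises to a double bond, and C4-O2 drops to a single bond. The two methyl groups on B8, the methyl group on C4 and the two hydrogens on C5 keep their bonds. The product, `C[B:8](C)[O:2][C:4](C)=[CH2:5]`, is an isomer of the reactant. New in it are the B8-O2 bond, which gives boron an oxygen as its third neighbour, and the C5-C4 double bond, which makes C5 a terminal methylene carbon. O2 now bears boron and C4, each through a single bond. Gas phase, electronic energies, barriers from the reactant at its lowest located minimum; the geometries come from B3LYP-D3(BJ)/def2-SVP. At B3LYP-D3(BJ)/def2-SVP this step's barrier is 9.7 kcal/mol, at ωB97M-V/def2-TZVP 8.4 kcal/mol: a move by -1.3 kcal/mol. The 41 steps of its class computed alike show -1.8 kcal/mol in the median for that change, eight of ten between -2.7 kcal/mol and -0.8 kcal/mol: this step lies inside that span. A next step of this class computed alike: its barrier at B3LYP-D3(BJ)/def2-SVP plus the class's median, give or take 1.0 kcal/mol, is what to expect at ωB97M-V/def2-TZVP: it held in eight of ten or more of these steps. For this step too the sum came within the allowance: 7.9 kcal/mol, 0.5 kcal/mol from its barrier at ωB97M-V/def2-TZVP; with nothing added the two barriers lie 1.3 kcal/mol apart; this step is itself among the 41 steps counted.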